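`CC(=O)[C@@]1(C)C[C@H:4]2[CH:7]=[N:2][C@@H:8]1[N:9]=[N:6]2>>CC(=O)[C@@]1(C)C[CH:4]=[CH:7][N:2]=[CH:8]1.[N:6]#[N:9]`

`C[C@]1(C(F)(F)F)C[C@H:4]2[CH:7]=[N:2][C@@H:8]1[N:9]=[N:6]2>>C[C@]1(C(F)(F)F)C[CH:4]=[CH:7][N:2]=[CH:8]1.[N:6]#[N:9]`

Taken from left to right as drawn, each of the two reactions is a retro-Diels-Alder loss of dinitrogen from the bridged adduct of an azine and an alkene or allene.

One group separates the two structures: the acetyl member carries an acetyl group at the ring carbon where the trifluoromethyl member carries a trifluoromethyl group. On the left-hand side of each reaction stands a single bridged bicycle. Its bridgeheads are C4 and C8, and three two-atom bridges run between them: C7 with N2, N6 with N9, and a methylene with the quaternary carbon that bears the changed group. On the right-hand side of each reaction stand two molecules: dinitrogen, made from N6 and N9, and a six-membered ring that holds C4, C7, N2 and C8 along with the methylene and the quaternary carbon. In both reactions, C4-N6 breaks and N9-C8 breaks. In the ring, C4-C7 rises to a double bond, C8-N2 rises to a double bond, and N2-C7 drops to a single bond. N6-N9 rises to a triple bond. The changed group stands on none of the atoms whose bonds change. On both sides its quaternary carbon is bonded directly to C8, which places the group next to that atom, and the methylene lies between the quaternary carbon and C4.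

The same structures, those optimised in the gas phase, are used in both media; neither the kind of energy nor the level changes: each number is an electronic reaction energy at B3LYP-D3(BJ)/def2-SVP; either member's reaction energy is a difference between the separate, relaxed molecules of the two sides: right-hand side less left-hand side; reaction energies are ranked with their signs, the more negative being the lower, and not ranked at 1.0 kcal/mol or less apart.

In the gas phase the acetyl member shows a reaction energy of -29.5 kcal/mol, the trifluoromethyl member one of -32.5 kcal/mol; the two differ by 3.0 kcal/mol, with the trifluoromethyl member the lower.

The reaction energies in a conductor-like polarizable continuum model of toluene are -28.4 kcal/mol (the acetyl member) and -30.9 kcal/mol (the trifluoromethyl member); the difference comes to 2.5 kcal/mol, and the lower value belongs to the trifluoromethyl member.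

The difference, the trifluoromethyl member's reaction energy less the acetyl member's, is itself a reaction energy: that of a formal exchange, the trifluoromethyl member's reaction run forwards and the acetyl member's run backwards.

The step from the gas phase to the conductor-like model of toluene changes the reaction energy of the acetyl member by +1.1 kcal/mol and that of the trifluoromethyl member by +1.6 kcal/mol; the difference between the two changes by 0.5 kcal/mol, from -3.0 kcal/mol to -2.5 kcal/mol.

Within the class (416 counted pairs from 385 reactions), 0.2 kcal/mol is the median size of a difference's change, 1.3 kcal/mol that of a reaction energy's shift; in eight pairs out of ten the change is 0.4 kcal/mol or less; a lower member can be named in the gas phase in 191 pairs: in the conductor-like model of toluene the same member is lower in 179, the other in none, and the call is too close in 12; this pair is one of the pairs counted for the class.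

If a pair is a new one of this class, carry the difference in the gas phase over unchanged; eight times out of ten the difference in the conductor-like model of toluene lies within 0.4 kcal/mol of that; of the 191 ranked pairs the ranking survives in 179; one reaction energy alone shifts by 1.3 kcal/mol in the median, at least double the 0.2 kcal/mol of a difference; agreement between the two settings is counted; the accuracy of the continuum model is a separate matter.

The rule, applied to this pair, misses by 0.5 kcal/mol, outside the 0.4 kcal/mol allowed; and the trifluoromethyl member keeps the lower reaction energy from the gas phase to the conductor-like model of toluene.

How often such an estimate holds was counted on some computed cases of the class; for further cases it may hold less often.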